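At the reactant end of the path, before any bond has started to change, there are two molecules, and the reaction as drawn is `c1csc([C:4]#[N+:2][O-:6])c1.C[C:7]#[C:8]C>>C[c:7]1[c:4](-c2cccs2)[n:2][o:6][c:8]1C`.

The step drawn here, read from left to right, is a 1,3-dipolar cycloaddition of a nitrile oxide to an alkyne.

The nitrile oxide `c1csc([C:4]#[N+:2][O-:6])c1` is a chain of three atoms. C4 carries the thiophene ring and is joined by a triple bond to N2, which bears a formal positive charge. N2 is joined in turn to O6, which bears a formal negative charge. The alkyne `C[C:7]#[C:8]C` has a triple bond between C7 and C8, and each of these two carbons carries one methyl group, so the two ends of the alkyne are alike as drawn; only the labels keep them apart.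

Two bonds form: C4 goes to C7, and O6 goes to C8. N2, in the middle of the chain, stays bonded to the same two atoms, C4 and O6. C4, N2, O6, C8 and C7 then make up one ring of five atoms in `C[c:8]1[o:6][n:2][c:4](-c2cccs2)[c:7]1C`, where C4 still carries the thiophene ring and C7 and C8 still carry their methyl groups. No atom is lost: every atom of the two molecules is found again in that ring compound.

In what follows, the level is B3LYP-D3(BJ)/def2-SVP in the gas phase, the energies are given in electronic energy and a barrier is counted from the complex of the two partners, unless something else is named. Throughout, by bond order is meant the Wiberg bond order in the IAO basis.

The atoms to watch are C4 and C7 on the one hand, O6 and C8 on the other. 2% into the stretch of the path in which the bonds change, the electronic energy at B3LYP-D3(BJ)/def2-SVP in the gas phase stands at 14.2 kcal/mol above the complex of the two partners; C4-C7 is 2.54 Å long (bond order 0.07), O6-C8 is 2.52 Å long (0.06).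

Where does the transition state lie? 24% of the stretch of the path in which the bonds change lies before the transition state. As for the other measure of its position, judged by how far the bond changes have come at the transition state, 19% on average (under 40% early, over 60% late), the transition state is early; the per cent of the stretch says where it lies on the way, which is another measure.

How high does the transition state stand? The calculation gives a barrier of 19.0 kcal/mol at B3LYP-D3(BJ)/def2-SVP in the gas phase, in electronic energy, above the complex of the two partners. Beside it stands a barrier of 21.0 kcal/mol at ωB97M-V/def2-TZVP//B3LYP-D3(BJ)/def2-SVP in the gas phase, in electronic energy, above the complex of the two partners.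

Along the path the bonds change in one stage. The eye returns to C4-C7 and O6-C8, the two bonds that close the ring.

What do these two bonds look like once the energy has passed below the complex? 73% into the stretch of the path in which the bonds change, the electronic energy at B3LYP-D3(BJ)/def2-SVP in the gas phase stands at 23.0 kcal/mol below the complex of the two partners; C4-C7 is 1.62 Å long (bond order 0.97), O6-C8 is 1.82 Å long (0.75).

The path goes on beyond the point at 73% of that stretch: the energy there is still 48.7 kcal/mol above the minimum at the product end of the path. The step as drawn has a reaction energy of -71.7 kcal/mol at B3LYP-D3(BJ)/def2-SVP in the gas phase, in electronic energy, between the minima at the two ends of the path.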